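Look at what sits on the reacting atoms in this reaction, as drawn: `C[S:3]C(F)(F)F.C1CC1[C:9](=[O:2])[O:6][OH:5]>>C[S@@:3](C(F)(F)F)=[O:5].C1CC1[C:9]([OH:2])=[O:6]`. As drawn, from left to right, this step is an oxidation of a sulfide or thiophene at sulfur by a peracid. What does the sulfur carry? S3 in `CSC(F)(F)F` bears two carbon groups, a methyl group and a trifluoromethyl group, and it has no oxygen on it. And the other molecule? In `[O:2]=[C:9]([O:6][OH:5])C1CC1` a cyclopropyl group stands on the carbon C9. C9 has a double bond to O2 and a single bond to O6. O6 is joined to O5, and O5 carries the hydrogen H5. Every reacting atom of this molecule lies in that peracid group, and the cyclopropyl group appears unchanged on the right-hand side, as do the methyl and trifluoromethyl groups on sulfur.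

Which bonds have to change? You can read them off the two sides. Two bonds break: O5-O6 and O5-H5. Two bonds form: S3-O5 is a new bond, and so is H5-O2. Two further bonds change their order: C9-O2 drops to a single bond, and O6-C9 rises to a double bond. What stands on the right, then? One product is `C[S@:3](=[O:5])C(F)(F)F`, where S3 now bears O5 beside its two carbon groups. The other is `[O:6]=[C:9]([OH:2])C1CC1`, a carboxylic acid in which O6 is the carbonyl oxygen and O2 is the hydroxyl oxygen.

Barriers from the separated molecules, in electronic energy, in the gas phase, on geometries optimised at B3LYP-D3(BJ)/def2-SVP. 13.1 kcal/mol at B3LYP-D3(BJ)/def2-SVP, 12.6 kcal/mol at B3LYP-D3(BJ)/def2-TZVP: this step's barrier moves by -0.5 kcal/mol between the two. In its class, 56 steps computed alike, the same change comes to +0.6 kcal/mol in the median and to between -0.8 kcal/mol and +2.1 kcal/mol in eight of ten: this step lies inside that span. A next step of this class computed alike: its barrier at B3LYP-D3(BJ)/def2-SVP plus the class's median, give or take 1.5 kcal/mol, is what to expect at B3LYP-D3(BJ)/def2-TZVP: it held in eight of ten or more of these steps. For this step the sum is 13.7 kcal/mol and the barrier at B3LYP-D3(BJ)/def2-TZVP 12.6 kcal/mol: 1.1 kcal/mol apart, within the allowance.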